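The forecaster had the drawn structures, the list of bonds that change, and the method in front of it; it had no energy, no distance and no bond order from any calculation. What the drawings show is quickly told: partner A is `[CH2-:7]/[N+:4](C)=[CH:8]/C#N`, which bears N4, C7 and C8, and partner B is `C[C:2]#[C:1]C(F)(F)F`, which bears C1 and C2. In partner A the positively charged N4 carries a methyl group and sits between two carbon ends. C7 is a plain methylene end with the formal negative charge, and C8 carries the cyano group. In partner B the triple bond joins C1, which carries the trifluoromethyl group, to C2, which carries a methyl group. The product is a five-membered ring with one nitrogen in it. To get there, C8-C1 forms and C7-C2 forms, and the formal charges of partner A are gone in the product as drawn.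

From this the forecaster reasoned about the two ends separately. It thought that C7 should be the more nucleophilic end of partner A. The cyano group was expected to draw charge away from C8. On the alkyne, the forecaster judged that the trifluoromethyl group would make the remote carbon C2 the more electrophilic one. The forecaster concluded that C7 would reach for C2 eagerly, and that C7-C2 should therefore be clearly shorter at the transition state than C8-C1. For the barrier, the forecaster argued that a reactive ylide facing such an alkyne should need only a low climb, though it thought that bending the linear alkyne would add some cost. The forecaster also reasoned that a strong release of energy with forming bonds still long should put the transition state early on the path.

Now to the optimised saddle point, one bond at a time. On the side of the cyano and trifluoromethyl groups the geometry has C8-C1 measuring 2.50 Å at the transition state. For this distance, the forecast of 2.55 Å for C8-C1 came out 0.05 Å too long, which counts as a hit. On the methylene side the structure shows C7-C2 measuring 2.45 Å. The forecast of 2.20 Å for C7-C2 came out 0.25 Å too short. For scale, the finished ring has C8-C1 measuring 1.54 Å at the product end of the path and C7-C2 measuring 1.52 Å.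

How much bonding is there at these distances? A word on definitions: bond orders are Wiberg bond orders in the IAO basis and charges are IAO charges, at B3LYP-D3(BJ)/def2-SVP. By that count, the bond order of C8-C1 at the transition state, 0.17, and that of C7-C2, 0.21, are about the same. The old bonds can be asked the same question, and the calculation finds a C1-C2 bond order of 2.55 at the transition state and a C7-N4 bond order of 1.41. Electron density has moved between the molecules as well: partner A has given up 0.13 e of charge at the transition state. Expressed as progress, on average the two forming bonds stand at 19% of their change in bond order at the transition state. On the position of the saddle point along the path, the blind forecast that the transition state would be early holds: this is an early transition state.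

That leaves the energies, and their convention comes with them: energies are given in electronic energy at ωB97M-V/def2-TZVP//B3LYP-D3(BJ)/def2-SVP in the gas phase, unless something else is named, and a barrier is counted from the complex of the two partners. Ring closure comes with a reaction energy of -72.1 kcal/mol in electronic energy between the minima at the two ends of the path at ωB97M-V/def2-TZVP//B3LYP-D3(BJ)/def2-SVP in the gas phase. The climb to the saddle point comes out as a barrier of 4.6 kcal/mol in electronic energy above the complex of the two partners at ωB97M-V/def2-TZVP//B3LYP-D3(BJ)/def2-SVP in the gas phase. Set against that number, the blind forecast of 9.0 kcal/mol for the barrier in electronic energy above the complex of the two partners at ωB97M-V/def2-TZVP//B3LYP-D3(BJ)/def2-SVP in the gas phase came out 4.4 kcal/mol too high.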